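In `C=[N:6]/C(N)=[C:3](/C)[CH:1]=C>>C=[N+:6](/C(N)=[C-:3]/C)[CH:1]=C`, C1-N6 is the bond that forms and C3-C1 is the bond that breaks. A carbon-nitrogen bond forms and a carbon-carbon bond breaks: this step and the other members of its class, steps that start from one molecule, taken from two public data sets and computed anew, share this pattern of bonds. Membership goes by the changing bonds and by which of them share an atom, not by what else the molecule bears; the largest member has 10 non-hydrogen atoms.

What is the reactant? You are looking at one open chain with no ring in it. Read it from the nitrogen end. N6 carries a methylene group on a double bond, and its other bond goes to an unlabelled carbon that bears an amino group. That carbon is joined by a double bond to C3. What does C3 carry? It carries a methyl group and C1, and C1 is a methine carbon with a double bond to a terminal methylene group. C1 and that terminal carbon make up a vinyl group on C3. One atom stands between C3 and N6, the amino-bearing carbon, and the vinyl group has to pass across it, attached through C1. What is new in the product? N6 now bears three carbons, the methylene carbon, the amino-bearing carbon and C1, and it has a formal positive charge. C3 now bears a formal negative charge, with the methyl group and its double bond as its only bonds.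

Counted from the minimum at the reactant end of the path: electronic energies, gas phase, geometries from B3LYP-D3(BJ)/def2-SVP throughout. +0.8 kcal/mol: by so much this step's barrier moves from B3LYP/def2-SVP, 79.6 kcal/mol, to B3LYP-D3(BJ)/def2-SVP, 80.4 kcal/mol. Among the 297 steps of its class computed alike the median move is -0.3 kcal/mol; between -1.0 kcal/mol and +0.4 kcal/mol lie eight of ten: this step lies over the upper end of that span. A small median move, -0.3 kcal/mol: the allowance is what to mind; the barrier at B3LYP-D3(BJ)/def2-SVP of a next step computed alike is estimated by its barrier at B3LYP/def2-SVP with the class's median added, give or take 0.7 kcal/mol: it held in eight of ten or more of these steps. If nothing is added, this step's barrier at B3LYP/def2-SVP is 0.8 kcal/mol off the one at B3LYP-D3(BJ)/def2-SVP; the sum with the median, 79.3 kcal/mol, is 1.1 kcal/mol off, outside the allowance; on this step the median added makes the miss larger, not smaller. The 297 steps counted include this step.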